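What barrier does `O=c1o[cH:9][cH:7][cH:1][cH:5]1.C[C:6](c1ccc(F)cc1)=[CH2:8]>>C[C@@:6]1(c2ccc(F)cc2)[C@H:9]2OC(=O)[C@H:5]([CH:1]=[CH:7]2)[CH2:8]1` have in two kinds of calculation, and what do I allow for on a next step of its class?

As drawn, from left to right, this step is a Diels-Alder reaction of a 2-pyrone with an alkene.

Two bonds have to be made, C5-C8 and C9-C6, and none of the drawn bonds breaks. The other changes are changes of order. In the alkene, C8-C6 drops to a single bond. In the ring, C5-C1 drops to a single bond, C7-C9 drops to a single bond, and C1-C7 rises to a double bond.

Now the molecules. The pyrone `O=c1o[cH:9][cH:7][cH:1][cH:5]1` is a six-membered ring of five carbons and one oxygen. Going round it from the ring oxygen, you meet C9, C7, C1 and C5, and then the carbonyl carbon, which closes the ring back to that oxygen. C9 is therefore the ring carbon joined to the oxygen, and C5 is the ring carbon joined to the carbonyl carbon. Each of these four labelled carbons carries one hydrogen, and C9 and C5 are the two ends of the diene.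

The alkene `C[C:6](c1ccc(F)cc1)=[CH2:8]` has two different ends. C8 is a methylene end with two hydrogens. C6 bears a methyl group and a para-fluorophenyl group, and no hydrogen.

The product `C[C@:6]1(c2ccc(F)cc2)[CH2:8][C@H:5]2[CH:1]=[CH:7][C@@H:9]1OC2=O` holds a new six-membered carbocycle of C5, C1, C7, C9, C6 and C8, with a double bond at C1-C7. The ester group now spans C5 and C9 as a two-atom bridge. C6 is a quaternary carbon bearing the methyl group, the para-fluorophenyl group, C8 and C9, while C5 and C9 each keep their one hydrogen.

Counted from the separated molecules: electronic energies, gas phase, geometries from B3LYP-D3(BJ)/def2-SVP throughout. Between B3LYP/def2-SVP and B3LYP-D3(BJ)/def2-SVP this step's barrier moves by -13.0 kcal/mol: from 29.4 kcal/mol to 16.4 kcal/mol. Of its class 31 steps are computed alike: for them that move has a median of -12.5 kcal/mol, and eight of ten lie between -13.8 kcal/mol and -11.2 kcal/mol: this step lies inside that span. In eight of ten or more of these steps the class's median, added to the barrier at B3LYP/def2-SVP, gave the barrier at B3LYP-D3(BJ)/def2-SVP to within 1.3 kcal/mol: on a next step of the class computed alike allow for that much. On this step itself 29.4 kcal/mol with the median added gives 16.9 kcal/mol, 0.5 kcal/mol from the 16.4 kcal/mol at B3LYP-D3(BJ)/def2-SVP: within that allowance.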